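`C[C@]1(c2ccc(F)cc2)C[C@@H:2]2[C:5](=O)[O:3][C@H:1]1[CH:4]=[CH:6]2>>O=[C:5]=[O:3].C[C@]1(c2ccc(F)cc2)C[CH:2]=[CH:6][CH:4]=[CH:1]1`

`CC1(C)C[C@H:2]2[C:5](=O)[O:3][C@@H:1]1[CH:4]=[CH:6]2>>O=[C:5]=[O:3].CC1(C)C[CH:2]=[CH:6][CH:4]=[CH:1]1`

The pair shown is made of two reactions of a single class: each time, from left to right as drawn, a retro-Diels-Alder loss of carbon dioxide from the bicyclic adduct of a 2-pyrone and an alkene.

In the 4-fluorophenyl member and the methyl member alike, the labelled atoms are connected in the same way. The left-hand side of each holds one bicyclic molecule with bridgeheads C1 and C2. Three bridges join these two atoms: O3 and C5, with C5 bearing a carbonyl oxygen; C4 and C6, joined by a double bond; and a methylene group bonded to C2 together with a quaternary carbon bonded to C1. The right-hand side of each holds two molecules: carbon dioxide, made up of C5, O3 and the carbonyl oxygen, and a six-membered carbon ring containing C1, C2, C4, C6, the methylene group and the quaternary carbon. C2-C5 breaks and C1-O3 breaks. C2-C6, C4-C1 and O3-C5 each rise to a double bond, and C6-C4 drops to a single bond.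

The quaternary carbon bears a methyl group in both members. Its other substituent is the one group changed: a 4-fluorophenyl group in the 4-fluorophenyl member, a second methyl group in the methyl member. On both sides of each reaction, this group stands on the quaternary carbon, one atom removed from C1. On the right-hand side it belongs to the six-membered ring molecule, and carbon dioxide carries no part of it.

The level B3LYP-D3(BJ)/def2-SVP and the gas phase are common to the four reaction energies; for both members the reaction energy is taken between the separate, relaxed molecules of the two sides, right-hand side less left-hand side; which member has the lower, that is the more negative, reaction energy is said only for differences above 1.0 kcal/mol; the four numbers rest on the structures optimised at B3LYP-D3(BJ)/def2-SVP, on which the harmonic frequencies are computed at the same level; zero-point correction means adding, for each molecule, the energy that its harmonic vibrations keep at absolute zero.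

In electronic energy the reaction energy of the 4-fluorophenyl member is -4.2 kcal/mol and that of the methyl member -3.0 kcal/mol; the difference comes to 1.2 kcal/mol, and the lower value belongs to the 4-fluorophenyl member.

For the reaction energy in the zero-point-corrected energy the calculation returns -7.8 kcal/mol for the 4-fluorophenyl member and -6.8 kcal/mol for the methyl member; neither is named as the lower, since 1.0 kcal/mol is too close to call.

The difference, the methyl member's reaction energy less the 4-fluorophenyl member's, is itself a reaction energy: that of a formal exchange, the methyl member's reaction run forwards and the 4-fluorophenyl member's run backwards.

From electronic energy to the zero-point-corrected energy, -3.6 kcal/mol is the shift of the 4-fluorophenyl member's reaction energy and -3.8 kcal/mol that of the methyl member's: the difference goes from +1.2 kcal/mol to +1.0 kcal/mol, a change of 0.2 kcal/mol.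

The count for this class covers 107 pairs built from 109 reactions: a reaction energy shifts by 3.7 kcal/mol in the median, a difference by 0.1 kcal/mol (sizes only); eight in ten differences change by 0.2 kcal/mol at most; a lower member can be named in electronic energy in 50 pairs: in the zero-point-corrected energy the same member is lower in 48, the other in none, and the call is too close in 2; the pairs counted for the class include this pair.

In the case of one more pair from this class, take the difference in the zero-point-corrected energy to be its value in electronic energy: within 0.2 kcal/mol of that value eight times out of ten; of the 50 ranked pairs the ranking survives in 48; single reaction energies are shifted at least twice as much, 3.7 kcal/mol against 0.1 kcal/mol in the median; whether the harmonic treatment is right in itself, these counts do not say.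

For this pair the rule is off by 0.2 kcal/mol, a miss within the 0.2 kcal/mol that covers eight pairs in ten; the 4-fluorophenyl member lies lower in electronic energy, while in the zero-point-corrected energy no lower member can be named.

How often such an estimate holds was counted on some computed cases of the class; for further cases it may hold less often.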